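`C[S@@:8](=[O:9])[C:5](C)(CCC(F)(F)F)[CH3:3]>>C[S:8][OH:9].C[C:5](CCC(F)(F)F)=[CH2:3]`

`COCCC[C:5](C)([CH3:3])[S@:8](C)=[O:9]>>COCCC[C:5](C)=[CH2:3].C[S:8][OH:9]`

Read from left to right, both reactions drawn here are of one class: each is a sulfoxide syn elimination.

A single group separates the two structures: the trifluoromethyl member ends its side chain in a trifluoromethyl group, and the methoxymethyl member ends its side chain in a methoxymethyl group. Each reactant is a sulfoxide in which S8 carries a methyl group, the oxygen O9 and the tertiary carbon C5. Besides S8, C5 bears the methyl carbon C3, a second methyl group and the side chain. One of the hydrogens on C3 is named H3. In both reactions H3 is transferred from carbon to oxygen: the new bond H3-O9 forms, H3-C3 breaks, C5-S8 breaks, S8-O9 drops to a single bond, and C3-C5 rises to a double bond. The varied group stands on none of these atoms and on no neighbour of them: two methylene groups lie between it and C5. Each reaction gives two products. One is the same for both members, a small sulfur compound in which S8 carries the methyl group and O9, and O9 carries the former H3. The other is an alkene with a methylene end at C3, double-bonded to C5. In it, C5 keeps the second methyl group and the side chain, with the varied group unchanged at the end of that chain.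

Which barrier is the lower is said only for gaps over 1.0 kcal/mol; electronic energy and the gas phase apply to every barrier here; both levels use one set of geometries, optimised at B3LYP-D3(BJ)/def2-SVP; a barrier means, for both members, the height above the reactant at its lowest located minimum. For the trifluoromethyl member the barrier at B3LYP/def2-SVP is 21.4 kcal/mol, for the methoxymethyl member it is 22.2 kcal/mol; the gap, 0.8 kcal/mol, is too close to call. At B3LYP-D3(BJ)/def2-SVP the calculation gives 22.6 kcal/mol for the trifluoromethyl member and 26.3 kcal/mol for the methoxymethyl member; between the two lies a gap of 3.7 kcal/mol, the trifluoromethyl member being the lower. Set against B3LYP/def2-SVP, B3LYP-D3(BJ)/def2-SVP moves the trifluoromethyl member's barrier by +1.2 kcal/mol and the methoxymethyl member's by +4.1 kcal/mol; taken as the methoxymethyl member's barrier less the trifluoromethyl member's, the gap is +0.8 kcal/mol at B3LYP/def2-SVP and +3.7 kcal/mol at B3LYP-D3(BJ)/def2-SVP, a move of 2.9 kcal/mol. Over 71 counted pairs, made of 85 reactions of this class, the same change of level moves a barrier by 1.0 kcal/mol in the median and a pair's gap by 0.5 kcal/mol, sizes without sign; eight of ten gaps move by 1.0 kcal/mol or less; where the gap is called at B3LYP/def2-SVP, in 40 pairs, the order holds at B3LYP-D3(BJ)/def2-SVP in 33, turns in none and is too close to call in 7; this pair is one of those counted. With a further pair of the class in view, the gap at B3LYP/def2-SVP carries over to B3LYP-D3(BJ)/def2-SVP as it is, within 1.0 kcal/mol in eight cases of ten; against a gap's 0.5 kcal/mol, a barrier's own median move is 1.0 kcal/mol: twice as much or more; how true either level is lies outside these numbers. For this pair the gap's move is 2.9 kcal/mol: beyond the 1.0 kcal/mol that covers eight cases of ten; and an order that cannot be called at B3LYP/def2-SVP is called at B3LYP-D3(BJ)/def2-SVP: the lower barrier is the trifluoromethyl member's.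

How often such an estimate holds was counted on some computed cases of the class; for further cases it may hold less often.

The barriers are better taken from ωB97M-V/def2-TZVP, which on the same geometries gives 34.5 kcal/mol for the trifluoromethyl member and 36.3 kcal/mol for the methoxymethyl member.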